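Exam question: for the step `O[CH2:4]O.C[C:5](O)=[O:8]>>C[C:5](O)([OH:8])[CH:4](O)O`, what is the barrier in each of two calculations on one set of geometries, and where does the step lie within its class?

Two hydroxyl groups sit on C4, the single carbon of methanediol, `O[CH2:4]O`, and its other two bonds go to hydrogens, of which H4 is the reacting one. C5 is the carboxyl carbon of acetic acid, `C[C:5](=[O:8])O`: it bears a methyl group and a hydroxyl group, and O8 is its doubly bonded oxygen. Each reacting carbon thus carries oxygen as drawn: C4 two hydroxyl oxygens, C5 one hydroxyl oxygen and O8. Neither molecule has a ring, and neither bears a formal charge. The step joins these two molecules into one. Steps of two public data sets, computed anew, with the same pattern of forming, breaking and order-changing bonds between the same elements make up its class.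

The step adds a carbon-hydrogen bond of methanediol across the carbon-oxygen double bond of acetic acid. Two bonds form: C4-C5 and H4-O8. One bond breaks: C4-H4. C5-O8 drops to a single bond. H4 thereby passes from carbon to oxygen in the same step that links the two carbons. The hydroxyl groups and the methyl group appear in none of these changes. At the saddle point the reacting atoms C4, H4, O8 and C5 form a ring of four atoms.

The product, `C[C:5](O)([OH:8])[CH:4](O)O`, has a chain of three carbons, with C4-C5 as its new bond and a new hydroxyl group at O8. C5 now bears two hydroxyl groups, the methyl group and C4; C4 bears two hydroxyl groups, one hydrogen and C5.

Counted from the separated molecules: electronic energies, gas phase, geometries from B3LYP-D3(BJ)/def2-SVP throughout. The barrier of this step: 82.6 kcal/mol at M06-2X/def2-TZVP; 83.0 kcal/mol at ωB97M-V/def2-TZVP; the move, +0.4 kcal/mol. Among the 89 steps of its class computed alike the median move is +0.6 kcal/mol; between -0.9 kcal/mol and +1.2 kcal/mol lie eight of ten: this step lies inside that span. Add the class's median to a barrier at M06-2X/def2-TZVP: in eight of ten or more of these steps the sum lay within 1.5 kcal/mol of the barrier at ωB97M-V/def2-TZVP; on a next step of the class allow for as much. For this step the sum is 83.2 kcal/mol and the barrier at ωB97M-V/def2-TZVP 83.0 kcal/mol: 0.2 kcal/mol apart, within the allowance; without the median added the miss is 0.4 kcal/mol; this step is one of the 89 steps counted.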